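`C[c:10]1[n:5][n:3][cH:9][n:2][n:7]1.C[C:8](C(F)(F)F)=[CH2:1]>>C[C@@:10]12[N:5]=[N:3][C@@H:9]([N:2]=[N:7]1)[C@:8](C)(C(F)(F)F)[CH2:1]2`

`C[c:10]1[n:5][n:3][cH:9][n:2][n:7]1.C[C:8](C)=[CH2:1]>>C[C@:10]12[N:5]=[N:3][C@H:9]([N:2]=[N:7]1)[C:8](C)(C)[CH2:1]2`

The two reactions shown share their class: either one, taken from left to right as drawn, is a Diels-Alder reaction of an azine with an alkene or allene.

One group separates the two structures: the group on C8 is trifluoromethyl in the trifluoromethyl member and methyl in the methyl member. In both members the left-hand side holds two molecules. One is a six-membered ring of C10, N5, N3, C9, N2 and N7, with a methyl group on C10 and a hydrogen on C9. The other is an alkene whose C1 is a methylene end and whose C8 carries a methyl group besides the varied group. The right-hand side holds one molecule, a bicycle whose bridgeheads C10 and C9 are linked by three two-atom bridges: N5-N3, N7-N2 and C1-C8. Two bonds are new there: C10-C1 and C9-C8. C1-C8 drops to a single bond. Of the six ring bonds, N5-N3 and N7-N2 are drawn double on the right-hand side, while C10-N5, C10-N7, N2-C9 and N3-C9 are drawn single. The varied group sits on C8 on both sides, directly on an atom whose bonds change: on the left-hand side C8 is an alkene carbon bonded to C1, and on the right-hand side it is a saturated carbon bonded to C1 and C9.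

Lower means further towards the negative; at 1.0 kcal/mol or less apart, two reaction energies are too close to call; what is compared throughout is the reaction energy at B3LYP-D3(BJ)/def2-SVP in the gas phase; one definition serves both members: right-hand side less left-hand side, taken between the separate, relaxed molecules of the two sides; the structures of reactants and products were optimised once, at B3LYP-D3(BJ)/def2-SVP, and their harmonic frequencies come from that level too; each free energy is that of ideal gases at 1 atm and 298.15 K; a product that is one molecule has less free motion than the two reactants had, and only the free energy counts that loss of entropy.

The trifluoromethyl member's reaction energy in electronic energy amounts to -20.4 kcal/mol, the methyl member's to -21.1 kcal/mol; the two differ by 0.7 kcal/mol: too close to call.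

Taken in free energy, the reaction energy is 0.2 kcal/mol in the trifluoromethyl member's case and -1.4 kcal/mol in the methyl member's: the methyl member is lower in reaction energy by 1.6 kcal/mol.

On paper, the methyl member's reaction forwards and the trifluoromethyl member's backwards add up to an exchange, whose energy is the methyl member's reaction energy less the trifluoromethyl member's.

From electronic energy to free energy, +20.6 kcal/mol is the shift of the trifluoromethyl member's reaction energy and +19.7 kcal/mol that of the methyl member's; the difference reads -0.7 kcal/mol in electronic energy and -1.6 kcal/mol in free energy and so changes by 0.9 kcal/mol.

In this class, where 319 pairs of 277 reactions are counted, one reaction energy shifts by 18.9 kcal/mol and a pair's difference by 0.6 kcal/mol (median sizes); in eight pairs out of ten the difference changes by 1.1 kcal/mol at most; a lower member is named in electronic energy in 233 pairs; in free energy that member stays lower in 213, gives way in none, and the call is too close in 20; the pairs counted for the class include this pair.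

If a further pair from the class is to be judged, estimate the difference in free energy by the one in electronic energy; eight times out of ten the two lie within 1.1 kcal/mol; in 213 of the 233 ranked pairs the lower member stays the same; one reaction energy alone shifts by 18.9 kcal/mol in the median, at least double the 0.6 kcal/mol of a difference; the counts compare one setting with the other and give no verdict on the harmonic treatment.

Held against that rule, this pair's difference changes by 0.9 kcal/mol, within the rule's 1.1 kcal/mol; and a ranking is possible in free energy (the methyl member lower) but not in electronic energy.

How often such an estimate holds was counted on some computed cases of the class; for further cases it may hold less often.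

With the geometries unchanged, a better level, ωB97M-V/def2-TZVP, gives electronic reaction energies of -23.5 kcal/mol for the trifluoromethyl member and -24.7 kcal/mol for the methyl member. In free energy that makes -2.9 kcal/mol for the trifluoromethyl member, which is downhill, not uphill.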